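Student: How does this diamino diene close to a cyclobutene, and where along the way does the energy peak?

Start with what the drawing of the reactant `C/[CH:6]=[C:2](\N)[C:4](N)=[CH2:5]` tells you. There is a chain of four reacting carbons: C6, C2, C4 and C5. The two inner carbons, C2 and C4, each carry an amino group. The outer carbon C6 bears a methyl group and one hydrogen, while the other outer carbon, C5, is a plain methylene end. The drawn double bonds are C2-C6 and C4-C5, and a single bond, C2-C4, links them.

Now look at the product `C[CH:6]1[CH2:5][C:4](N)=[C:2]1N`. The two chain ends are joined, so a ring of four carbons has closed. The new bond C6-C5 forms. C2-C6 drops to a single bond, and so does C4-C5. C2-C4 rises to a double bond, so that both amino groups end up on the ring's double bond and the methyl group sits on a saturated ring carbon. The reacting atoms at the transition state are the same four that make up the ring.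

That leaves things the drawings cannot tell. How high is the climb? Where on the path does the top lie? How far has C6-C5 come at that place? Does the path have a pause in it?

Two conventions are needed for the walk. For the energies, energies are given in electronic energy at B3LYP-D3(BJ)/def2-SVP in the gas phase, unless something else is named, and a barrier is counted from the minimum at the reactant end of the path. For the bonding, by bond order is meant the Wiberg bond order in the IAO basis.

On the question of a pause, the path runs in one stage. There is only one bond being made from nothing, so C6-C5 is the one to watch, through its length and its bond order, as we go from the reactant end toward the ring.

Take a point in the middle of the stretch and look at the gap between the two chain ends: at 50% of the stretch of the path in which the bonds change the electronic energy at B3LYP-D3(BJ)/def2-SVP in the gas phase is 40.5 kcal/mol above the minimum at the reactant end of the path, with C6-C5 at 2.24 Å (bond order 0.45). As for this bond's own progress, C6-C5 reaches half of its change at 54% of the stretch of the path in which the bonds change.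

Where is the top? The calculation answers that the transition state comes at 60% of that stretch. By the measure of the bonds, judged by how far the bond changes have come, the transition state is central. The height of the climb comes out as a 42.1 kcal/mol barrier in electronic energy above the minimum at the reactant end of the path at B3LYP-D3(BJ)/def2-SVP in the gas phase. A second energy evaluation on the same geometries gives a 42.7 kcal/mol barrier in electronic energy above the minimum at the reactant end of the path at ωB97M-V/def2-TZVP//B3LYP-D3(BJ)/def2-SVP in the gas phase.

Now go past the top toward the cyclobutene and look once again at the distance between C6 and C5, at the bond order between them, and at the energy that goes with them. On the product side, at 75% of the stretch of the path in which the bonds change the electronic energy at B3LYP-D3(BJ)/def2-SVP in the gas phase is 39.2 kcal/mol above the minimum at the reactant end of the path, with C6-C5 at 2.00 Å (bond order 0.78).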